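Question: for the cycloaddition `CO/[CH:9]=[CH:6]/[CH:7]=[CH:1]/C.N#C[C:4]#[CH:5]>>CO[C@@H:9]1[CH:6]=[CH:7][C@H:1](C)[C:4](C#N)=[CH:5]1`, how high is the barrier, and how does that number depend on the level at which it is evaluated?

Answer. Start from the structures as drawn. The diene `C/[CH:1]=[CH:7]/[CH:6]=[CH:9]/OC` has a four-carbon chain C9, C6, C7, C1. A methoxy group sits on C9 and a methyl group on C1, so both ends of the chain carry a substituent. The alkyne `[CH:5]#[C:4]C#N` has a cyano group on C4, while C5 carries only a hydrogen. In the product `CO[C@@H:9]1[CH:6]=[CH:7][C@H:1](C)[C:4](C#N)=[CH:5]1` the methyl-bearing carbon is joined to the cyano-bearing carbon, and the methoxy-bearing carbon to the unsubstituted end of the alkyne. Two bonds form: C1-C4 is a new bond, and C9-C5 is a new bond. Within the diene, C1-C7 drops to a single bond and C6-C9 drops to a single bond, whereas C7-C6 rises to a double bond. The triple bond of the alkyne, C4-C5, is drawn as a double bond in the product. At the saddle point the reacting atoms form a ring of six atoms.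

The saddle point and the minima on both sides were optimised at B3LYP-D3(BJ)/def2-SVP in the gas phase, and every other level is a single point on those geometries. How high is the barrier at the geometry's own level, and what does each other level give? The convention comes before any number: what follows is electronic energy at B3LYP-D3(BJ)/def2-SVP in the gas phase wherever nothing else is named, with each barrier counted from the separated molecules. The cycloaddition then has a barrier in electronic energy above the separated molecules at B3LYP-D3(BJ)/def2-SVP in the gas phase that comes to 11.8 kcal/mol. The product side is reached with a reaction energy in electronic energy between the separate, relaxed molecules of the two sides at B3LYP-D3(BJ)/def2-SVP in the gas phase that comes to -59.1 kcal/mol.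

Take the two other basis sets paired with the same functional name next. One single point yields a barrier in electronic energy above the separated molecules at B3LYP-D3(BJ)/6-31G(d)//B3LYP-D3(BJ)/def2-SVP in the gas phase that comes to 10.6 kcal/mol. As for the shift, set against B3LYP-D3(BJ)/def2-SVP, B3LYP-D3(BJ)/6-31G(d)//B3LYP-D3(BJ)/def2-SVP lowers the barrier, counted from the separated molecules, by 1.2 kcal/mol, both in electronic energy in the gas phase. The other single point yields a barrier in electronic energy above the separated molecules at B3LYP-D3(BJ)/def2-TZVP//B3LYP-D3(BJ)/def2-SVP in the gas phase that comes to 14.6 kcal/mol. Here, set against B3LYP-D3(BJ)/def2-SVP, B3LYP-D3(BJ)/def2-TZVP//B3LYP-D3(BJ)/def2-SVP raises the barrier, counted from the separated molecules, by 2.7 kcal/mol, both in electronic energy in the gas phase.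

Then come the levels with other names. The calculation finds a barrier in electronic energy above the separated molecules at M06-2X/6-311+G(d,p)//B3LYP-D3(BJ)/def2-SVP in the gas phase that comes to 16.5 kcal/mol. For this level, set against B3LYP-D3(BJ)/def2-SVP, M06-2X/6-311+G(d,p)//B3LYP-D3(BJ)/def2-SVP raises the barrier, counted from the separated molecules, by 4.7 kcal/mol, both in electronic energy in the gas phase. Two levels remain. For one of them, set against B3LYP-D3(BJ)/def2-SVP, ωB97X-D/def2-SVP//B3LYP-D3(BJ)/def2-SVP raises the barrier, counted from the separated molecules, by 4.5 kcal/mol, both in electronic energy in the gas phase. For the other, set against B3LYP-D3(BJ)/def2-SVP, ωB97X-D/6-311+G(d,p)//B3LYP-D3(BJ)/def2-SVP raises the barrier, counted from the separated molecules, by 6.1 kcal/mol, both in electronic energy in the gas phase.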